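What does the step `CC(=O)[CH:1]=[N+:9]=[N-:5].C/[N:2]=[CH:3]/CC(F)F>>CC(=O)[C@@H:1]1[N:9]=[N:5][N:2](C)[C@H:3]1CC(F)F` do to its bonds, and what margin belongs on a further step of its class?

The step drawn here, read from left to right, is a 1,3-dipolar cycloaddition of a diazo compound to an imine.

C1-C3 and N5-N2 are the two bonds that have to be made; both are new on the product side. No bond is lost outright: C1-N9 drops to a single bond, and C3-N2 drops to a single bond. On the left stands the diazo compound, whose chain runs from C1 through N9 to the terminal N5, with a formal positive charge on N9 and a formal negative charge on N5. C1 bears one hydrogen and an acetyl group. The partner is an imine: N2 bears a methyl group, and C3 bears one hydrogen and a difluoroethyl group, whose terminal carbon holds both fluorines. As drawn, the methyl group and the difluoroethyl group stand trans across C3-N2. On the right stands one neutral molecule, a five-membered ring of C1, N9, N5, N2 and C3, with three nitrogens in a row and a double bond between N9 and N5. C1 and C3 are stereocentres there, each drawn with a defined configuration.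

Electronic energies in the gas phase are used throughout; by reaction energy is meant the difference between the separate, relaxed molecules of the two sides; the two levels differ in how the energy is computed, not in the structures: the geometries are those of B3LYP-D3(BJ)/def2-SVP.

From M06-2X/def2-TZVP to ωB97M-V/def2-TZVP this step's reaction energy goes from -19.2 kcal/mol to -22.9 kcal/mol: a shift of -3.7 kcal/mol.

Within the class, over 68 counted steps, the same change of level shifts the reaction energy by -3.7 kcal/mol in the median, by -4.2 kcal/mol to -2.9 kcal/mol in eight of ten; among those counted, this step lies inside that span.

For a further step in this class, the estimate of the reaction energy at ωB97M-V/def2-TZVP is the value at M06-2X/def2-TZVP less 3.7 kcal/mol, with a margin of 0.8 kcal/mol, as far as that span reaches from the median; the margin is on the shift between the two levels alone, not on how accurate either level is.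

On this step -19.2 kcal/mol less 3.7 kcal/mol gives -22.9 kcal/mol, which is the value computed at ωB97M-V/def2-TZVP to the tenth.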